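On the left of `N#C[C:4]1=[C:11](C#N)[C@H:2]2[CH2:8][CH2:3][C@@H:9]1[CH:1]=[C:6]2c1cccc(Cl)c1>>N#C[c:4]1[c:11](C#N)[cH:2][c:6](-c2cccc(Cl)c2)[cH:1][cH:9]1.[CH2:8]=[CH2:3]`, a cyano group sits on C4 and another on C11, the two carbons of one double bond. A meta-chlorophenyl group sits on C6, which shares the other double bond with C1, a carbon bearing one hydrogen. Next to these double bonds stand C2 and C9, each also bearing one hydrogen. C2 is joined to C11, C6 and C8, and C9 is joined to C4, C1 and C3. C8 and C3 are methylene carbons bonded to each other, a two-carbon link from C2 to C9. The reactant is one neutral molecule, and the atoms C2, C11, C4, C9, C1 and C6 make up a closed ring that holds both double bonds. One molecule goes in and two come out. The bonds C2-C8 and C9-C3 break, and the link leaves as a unit. C3-C8 rises to a double bond, and the link is now ethene. The other product is a biaryl: the closed ring has become a benzene ring, in which C2 and C9 bear a hydrogen and no link. Of this reaction's class 34 reactions are computed by us and summarised on a card (the numbers of one class's reactions, counted together); each is, as drawn, a retro-Diels-Alder loss of an alkene from a bicyclooctadiene to an arene; these reactions all start from a bicyclooctadiene with cyano groups on both carbons of one double bond and a group on the other double bond. Measured from the minimum at the reactant end of the path, every barrier here is an electronic energy at ωB97M-V/def2-TZVP//B3LYP-D3(BJ)/def2-SVP in the gas phase. The barriers on the card centre on a median of 36.8 kcal/mol and, for eight of ten, stay between 36.2 kcal/mol and 37.2 kcal/mol. Tried on its own members, each left out in turn, the median of the others misses the calculated barrier by 0.4 kcal/mol on the mean; 100% of these estimates lie within two kcal/mol. Left out in its turn, this reaction is given 36.9 kcal/mol. Calculated, this reaction's barrier is 36.7 kcal/mol. This reaction's barrier falls inside the span of eight of ten of the card's barriers. The estimate came out 0.2 kcal/mol too high, a miss smaller than the card's mean error of 0.4 kcal/mol. The two breaking bonds go by length on the card: the shorter of each reaction with the shorter ones, the longer with the longer; at the saddle point, the shorter breaking bond (C2-C8 here): between 2.08 Å and 2.11 Å in eight of ten of the card's reactions, 2.10 Å by the card's estimate, 2.10 Å in the calculation; the longer breaking bond (C9-C3 here): between 2.12 Å and 2.16 Å in eight of ten of the card's reactions, 2.13 Å by the card's estimate, 2.13 Å in the calculation.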